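`C[N-:9][N+:7]#[C:3]C(F)(F)F.CO[C:5]#[CH:6]`

A trifluoromethyl group sits on C3 and a methyl group on N9 in the nitrile imine `C[N-:9][N+:7]#[C:3]C(F)(F)F`, and a methoxy group sits on C5 in the alkyne `CO[C:5]#[CH:6]`, whose other end, C6, carries one hydrogen. The product drawn on the right is `CO[c:5]1[n:9](C)[n:7][c:3](C(F)(F)F)[cH:6]1`. As drawn, from left to right, this step is a 1,3-dipolar cycloaddition of a nitrile imine to an alkyne.

The nitrile imine offers a chain of three reacting atoms, C3, N7 and N9, drawn with a triple bond C3-N7, a positive formal charge on N7 and a negative formal charge on N9. The alkyne offers two reacting atoms, C5 and C6, joined by a triple bond. The product is a neutral pyrazole, a five-membered ring with two neighbouring nitrogen atoms. Two bonds are new on the product side: C3-C6 forms between the carbon bearing the trifluoromethyl group and the carbon bearing hydrogen, and N9-C5 forms between the nitrogen bearing the methyl group and the carbon bearing the methoxy group. As drawn, no bond breaks; the triple bonds C3-N7 and C6-C5 are absent on the right, where both pairs of atoms stay joined within the ring. N7 sits between C3 and N9 with those two neighbours alone.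

The geometries come from B3LYP-D3(BJ)/def2-SVP and stay the same at both levels; the energies are electronic, in the gas phase; each reaction energy is taken between the separate, relaxed molecules of the two sides. From B3LYP-D3(BJ)/def2-SVP to B3LYP-D3(BJ)/def2-TZVP this step's reaction energy goes from -125.1 kcal/mol to -115.9 kcal/mol: the reaction energy shifts by +9.2 kcal/mol. Over 384 counted steps of this class, the median shift is +8.7 kcal/mol and eight of ten fall between +7.9 kcal/mol and +10.2 kcal/mol; this step, one of those counted, lies inside that span. Given a further step of the class, add 8.7 kcal/mol to the value at B3LYP-D3(BJ)/def2-SVP, and the result estimates its reaction energy at B3LYP-D3(BJ)/def2-TZVP, allowing 1.5 kcal/mol, as far as that span reaches from the median; the margin tells how well the one level can stand in for the other in this class, not how accurate either is. This step by the rule: -125.1 kcal/mol plus 8.7 kcal/mol comes to -116.4 kcal/mol, where B3LYP-D3(BJ)/def2-TZVP gives -115.9 kcal/mol, 0.5 kcal/mol away, inside the margin.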